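Let us look at what we have drawn on the board: `FC(F)(F)[C:3]([CH:1]=[CH2:2])=[CH2:4].O=[N+]([O-])[C:9]1=[CH:7]CCC1>>O=[N+]([O-])[C@:9]12CCC[C@H:7]1[CH2:4][C:3](C(F)(F)F)=[CH:1][CH2:2]2`. The trifluoromethyl group stands on C3, an inner carbon of the diene, and C3 is bonded directly to the reacting methylene end C4. The other reacting end, C2, lies two bonds away from C3, through C1. In the other partner, the nitro group stands on C9 of the five-membered ring, and C9 carries the double bond to C7. Two bonds form: C2-C9 and C4-C7. In the drawn product, C1-C3 rises to a double bond, while C2-C1, C3-C4 and C9-C7 each drop to a single bond.

As drawn, from left to right, this step is a Diels-Alder reaction. The group on the reacting carbon of the ring sits under the diene's two inner atoms, and the ring that holds the reacting double bond points away from them.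

Now we ask how high this step is. Which number do we mean when we say "the barrier", and from which zero do we count it? We need a convention before we write anything down: the level is ωB97M-V/def2-TZVP//B3LYP-D3(BJ)/def2-SVP in the gas phase, the energies are given in electronic energy and a barrier is counted from the separated molecules, unless something else is named. Our starting entry for this saddle point is a 15.0 kcal/mol barrier in electronic energy above the separated molecules at ωB97M-V/def2-TZVP//B3LYP-D3(BJ)/def2-SVP in the gas phase.

We now go through the kinds of energy, one at a time. Next on the board comes a 16.6 kcal/mol barrier in electronic energy with zero-point energy above the separated molecules at ωB97M-V/def2-TZVP//B3LYP-D3(BJ)/def2-SVP in the gas phase. Then we write a 15.9 kcal/mol barrier in enthalpy above the separated molecules at ωB97M-V/def2-TZVP//B3LYP-D3(BJ)/def2-SVP in the gas phase. The free energy entries open with a 30.4 kcal/mol barrier in free energy (harmonic, 1 atm) above the separated molecules at ωB97M-V/def2-TZVP//B3LYP-D3(BJ)/def2-SVP in the gas phase.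

The treatment of low modes after Grimme gives each vibration an entropy between that of a harmonic oscillator and that of a free rotor, closer to the rotor the softer the vibration, and it keeps zero-point energy and enthalpy harmonic. With that treatment we have a 31.2 kcal/mol barrier in free energy (low modes after Grimme, 1 atm) above the separated molecules at ωB97M-V/def2-TZVP//B3LYP-D3(BJ)/def2-SVP in the gas phase. Now we change the standard state, and the entry reads as a 28.6 kcal/mol barrier in free energy (harmonic, 1 M) above the separated molecules at ωB97M-V/def2-TZVP//B3LYP-D3(BJ)/def2-SVP in the gas phase. Beside it we place a 29.3 kcal/mol barrier in free energy (low modes after Grimme, 1 M) above the separated molecules at ωB97M-V/def2-TZVP//B3LYP-D3(BJ)/def2-SVP in the gas phase.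

From where do we count? Our two partners can start apart, or they can start from the complex that they form. With the complex as our zero, we write a 20.4 kcal/mol barrier in electronic energy above the complex of the two partners at ωB97M-V/def2-TZVP//B3LYP-D3(BJ)/def2-SVP in the gas phase. The same zero carries a 23.4 kcal/mol barrier in free energy (low modes after Grimme, 1 M) above the complex of the two partners at ωB97M-V/def2-TZVP//B3LYP-D3(BJ)/def2-SVP in the gas phase.

How far apart do the two zeros lie? Counted from the complex of the two partners the barrier in electronic energy at B3LYP-D3(BJ)/def2-SVP in the gas phase is 7.8 kcal/mol higher than counted from the separated molecules. Keep basis-set superposition in mind: with a double-zeta basis, partners that sit close use each other's basis functions, so the complex and the saddle point both come out a few kcal/mol too low relative to the separated molecules.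

Where does the step lead? We reach a reaction energy that comes to -39.9 kcal/mol in electronic energy between the minima at the two ends of the path at B3LYP-D3(BJ)/def2-SVP in the gas phase. We also note a reaction energy that comes to -43.2 kcal/mol in electronic energy between the minima at the two ends of the path at ωB97M-V/def2-TZVP//B3LYP-D3(BJ)/def2-SVP in the gas phase.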